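`C[Si](C)(C)C[n:9]1[n:3][c:2](C)[o:4][c:7]1=O`

The reactant is a five-membered ring that holds two adjacent nitrogens, one oxygen and two carbons. C2 bears a methyl group and is bonded to N3 and O4. C7 bears the exocyclic carbonyl oxygen and stands between O4 and N9. N9 carries a methylene group, and that methylene is bonded to a silicon atom with three methyl groups. The step as drawn is `C[Si](C)(C)C[n:9]1[n:3][c:2](C)[o:4][c:7]1=O>>C[Si](C)(C)C[N-:9][N+:3]#[C:2]C.O=[C:7]=[O:4]`. As drawn, from left to right, this step is a loss of carbon dioxide from a 1,3,4-oxadiazol-2(3H)-one to a nitrile imine.

Two bonds break, C2-O4 and N9-C7, and carbon dioxide leaves with C7 and O4. What stays behind is a chain in which C2, N3 and N9 remain joined, with the methyl group on C2, the silicon-bearing methylene on N9, a formal positive charge on N3 and a formal negative charge on N9. How high does the saddle point of this step lie? And how does the figure depend on the kind of energy quoted and on the point from which it is counted?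

Throughout, the level is ωB97M-V/def2-TZVP//B3LYP-D3(BJ)/def2-SVP in the gas phase and the energies are given in electronic energy, unless something else is named; a barrier is counted from the reactant at its lowest located minimum. The calculation finds a barrier in electronic energy above the reactant at its lowest located minimum at ωB97M-V/def2-TZVP//B3LYP-D3(BJ)/def2-SVP in the gas phase that comes to 60.7 kcal/mol. The next kind of energy carries the zero-point vibrations, and here the saddle point stands at a barrier in electronic energy with zero-point energy above the reactant at its lowest located minimum at ωB97M-V/def2-TZVP//B3LYP-D3(BJ)/def2-SVP in the gas phase that comes to 57.4 kcal/mol. Thermal terms bring in the enthalpy, with a barrier in enthalpy above the reactant at its lowest located minimum at ωB97M-V/def2-TZVP//B3LYP-D3(BJ)/def2-SVP in the gas phase that comes to 58.2 kcal/mol. The harmonic free energy comes out as a barrier in free energy (harmonic, 1 atm) above the reactant at its lowest located minimum at ωB97M-V/def2-TZVP//B3LYP-D3(BJ)/def2-SVP in the gas phase that comes to 56.3 kcal/mol.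

In the treatment of low modes after Grimme, each vibration's entropy lies between that of a harmonic oscillator and that of a free rotor, the softer the vibration the closer to the rotor, while zero-point energy and enthalpy stay harmonic. With that treatment, the saddle point stands at a barrier in free energy (low modes after Grimme, 1 atm) above the reactant at its lowest located minimum at ωB97M-V/def2-TZVP//B3LYP-D3(BJ)/def2-SVP in the gas phase that comes to 56.6 kcal/mol. The standard state remains to be changed. The harmonic treatment then has a barrier in free energy (harmonic, 1 M) above the reactant at its lowest located minimum at ωB97M-V/def2-TZVP//B3LYP-D3(BJ)/def2-SVP in the gas phase that comes to 56.3 kcal/mol. The low modes after Grimme have a barrier in free energy (low modes after Grimme, 1 M) above the reactant at its lowest located minimum at ωB97M-V/def2-TZVP//B3LYP-D3(BJ)/def2-SVP in the gas phase that comes to 56.6 kcal/mol.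

From where is each of these counted? All of them start from the reactant at its lowest located minimum. The minimum at the reactant end of the path is a starting point of its own, and from there the count stands at a barrier in electronic energy above the minimum at the reactant end of the path at ωB97M-V/def2-TZVP//B3LYP-D3(BJ)/def2-SVP in the gas phase that comes to 60.7 kcal/mol.

Where does the step lead? The path closes with a reaction energy of 49.9 kcal/mol in electronic energy between the minima at the two ends of the path at ωB97M-V/def2-TZVP//B3LYP-D3(BJ)/def2-SVP in the gas phase. The calculation also gives a reaction energy of 43.6 kcal/mol in electronic energy between the minima at the two ends of the path at B3LYP-D3(BJ)/def2-SVP in the gas phase.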